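`C[C@@:5]1(C#N)[CH2:7][CH:6]=[N:4]1`

You asked: in this ring opening, with only the group on C5 changed from member to member, what goes along with the barrier?

Start with the bonds, and take the cyano member as drawn, `C[C@@:5]1(C#N)[CH2:7][CH:6]=[N:4]1>>C/[C:5](C#N)=[N:4]/[CH:6]=[CH2:7]`. Exactly one bond breaks, C7-C5, and no bond forms between atoms that were apart. The drawing shows changes of bond order as well. C6-N4 drops to a single bond. N4-C5 rises to a double bond. C7-C6 rises to a double bond. You can check this with the drawing in front of you: erase the bond between C7 and C5, then move the double bond along the atoms that remain, and an open chain appears that runs C7, C6, N4, C5.

Now look at what the members share. Every reactant in this series is a four-membered ring with one nitrogen and three carbons. Going round it you meet N4, C6, C7 and C5, and then N4 again. C7 is a methylene carbon, C6 carries one hydrogen, and C5 carries no hydrogen at all. C5 bears a methyl group in every member, and beside it one further group, and that further group is the only thing that varies.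

Let us read the members one at a time. In `C[C@@]1(C#N)CC=N1` the group is the cyano group. In `CO[C@@]1(C)CC=N1` it is the methoxy group, and in `CC[C@]1(C)CC=N1` it is the ethyl group. In `CC(=O)c1ccc([C@]2(C)CC=N2)cc1` it is the 4-acetylphenyl group, and in `C[C@]1(c2ccccc2)CC=N1` the phenyl group.

You can sort these by the atom that touches C5. The methoxy member joins C5 to oxygen, and the other four members join it to carbon. Among those four, the cyano member uses a carbon that is triple-bonded to nitrogen, and the ethyl member uses a methylene carbon. The phenyl and 4-acetylphenyl members use a carbon of a benzene ring. Those two form a natural pair, differing by one acetyl group, which stands at the ring position opposite the bond to C5.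

Where does the change sit relative to the reacting atoms? The varied group stands directly on C5, and C5 is an end of the breaking bond C7-C5 and also an end of N4-C5. C6 and C7 carry the same atoms in all five reactants. In the product the group stays on C5, as you can see in `C=C/N=C(/C)c1ccccc1` for the phenyl member and in `C=C/N=C(/C)OC` for the methoxy member.

That gives us our questions. How high is the barrier for each member? How wide is the spread? And which other quantity changes along with it: the charge on C5, the charge on C7, or the reaction energy? We shall take them one at a time.

We need one convention before any energy: what follows is electronic energy at ωB97M-V/def2-TZVP on geometries from B3LYP-D3(BJ)/def2-SVP in the gas phase wherever nothing else is named, with each barrier counted from the reactant at its lowest located minimum. Begin with the member that has oxygen on C5. The lowest barrier in electronic energy above the reactant at its lowest located minimum at ωB97M-V/def2-TZVP//B3LYP-D3(BJ)/def2-SVP in the gas phase in the series is 35.0 kcal/mol, for the methoxy member. Beside that value stands a barrier of 36.4 kcal/mol in electronic energy above the reactant at its lowest located minimum at ωB97M-V/def2-TZVP//B3LYP-D3(BJ)/def2-SVP in the gas phase for the cyano member. The ethyl and 4-acetylphenyl members make an instructive couple, one with a chain on C5 and one with a benzene ring: the barrier in electronic energy above the reactant at its lowest located minimum at ωB97M-V/def2-TZVP//B3LYP-D3(BJ)/def2-SVP in the gas phase for the ethyl member, 37.6 kcal/mol, and that for the 4-acetylphenyl member, 37.6 kcal/mol, are about the same. The phenyl member, which lacks the acetyl group, comes with a barrier of 37.4 kcal/mol in electronic energy above the reactant at its lowest located minimum at ωB97M-V/def2-TZVP//B3LYP-D3(BJ)/def2-SVP in the gas phase for the phenyl member. The five values span a range of 2.6 kcal/mol between the lowest and the highest value of the barrier in electronic energy above the reactant at its lowest located minimum at ωB97M-V/def2-TZVP//B3LYP-D3(BJ)/def2-SVP in the gas phase in the series.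

Now we go looking for a companion to these barriers, and we test one quantity at a time. A second convention comes in here: the bond orders are of Wiberg's kind, in the IAO basis and the charges are IAO charges, at B3LYP-D3(BJ)/def2-SVP. Where on the path do these structures stand? The transition state is central in all five members.

A charge belongs to one atom, and the natural atoms to pick are the two ends of the breaking bond. Begin at C5, the atom that carries the varied group. In rising order of the charge on C5 at the transition state: the cyano member, 0.16 e; the 4-acetylphenyl member, 0.20 e, and the phenyl member, 0.20 e, and the ethyl member, 0.22 e, about the same; the methoxy member, 0.39 e. Does the charge on C5 go along with the barrier here?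

Among the five members, in four of the six pairs that differ in both, the lower barrier in electronic energy above the reactant at its lowest located minimum at ωB97M-V/def2-TZVP//B3LYP-D3(BJ)/def2-SVP in the gas phase goes with the more positive charge on C5 at the transition state, in the other two with the less positive: the two do not go one way together.

Now the other end of the breaking bond, C7, the methylene carbon. In the same order as before, the calculation shows C7 with a charge of -0.32 e at the transition state of the cyano member, C7 with a charge of -0.46 e at the transition state of the methoxy member and C7 with a charge of -0.39 e at the transition state of the ethyl member. The two members with a benzene ring on C5 have C7 with a charge of -0.36 e at the transition state of the 4-acetylphenyl member and C7 with a charge of -0.37 e at the transition state of the phenyl member. Does the charge on C7 go along with the barrier here?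

Among the five members, in four of the six pairs that differ in both, the lower barrier in electronic energy above the reactant at its lowest located minimum at ωB97M-V/def2-TZVP//B3LYP-D3(BJ)/def2-SVP in the gas phase goes with the more negative charge on C7 at the transition state, in the other two with the less negative: the two do not go one way together.

Now the reaction energies. Here the comparison runs between the two ends of the drawing, the four-membered ring and the open chain. Take the members in the same order again. The calculation arrives at a reaction energy for the cyano member of -5.6 kcal/mol in electronic energy between the separate, relaxed molecules of the two sides at ωB97M-V/def2-TZVP//B3LYP-D3(BJ)/def2-SVP in the gas phase. Next to that stands a reaction energy for the methoxy member of -10.1 kcal/mol in electronic energy between the separate, relaxed molecules of the two sides at ωB97M-V/def2-TZVP//B3LYP-D3(BJ)/def2-SVP in the gas phase. Then comes a reaction energy for the ethyl member of -4.0 kcal/mol in electronic energy between the separate, relaxed molecules of the two sides at ωB97M-V/def2-TZVP//B3LYP-D3(BJ)/def2-SVP in the gas phase. The pair with a benzene ring on C5 starts with a reaction energy for the 4-acetylphenyl member of -3.8 kcal/mol in electronic energy between the separate, relaxed molecules of the two sides at ωB97M-V/def2-TZVP//B3LYP-D3(BJ)/def2-SVP in the gas phase. Its partner has a reaction energy for the phenyl member of -4.6 kcal/mol in electronic energy between the separate, relaxed molecules of the two sides at ωB97M-V/def2-TZVP//B3LYP-D3(BJ)/def2-SVP in the gas phase. Does the reaction energy go along with the barrier here?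

Among the five members, in every pair that differs in both, the lower barrier in electronic energy above the reactant at its lowest located minimum at ωB97M-V/def2-TZVP//B3LYP-D3(BJ)/def2-SVP in the gas phase goes with the lower reaction energy between the separate, relaxed molecules of the two sides.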